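`c1ccc2c(c(N[C@@H]([C@H](CC)C)[C@](OCC(F)(F)F)([O-:2])[NH+:6]3CCCC3)nc(n2)-c2ccccc2)c1.c1ccc[nH:8][c:9]1=[O:4]`

Let us begin with what is on the board. One tetrahedral carbon carries O2 with a formal negative charge, a trifluoroethoxy group and N6, a ring nitrogen in a ring of five atoms, with H6 and a formal positive charge. The neighbouring carbon bears a sec-butyl group and an amino nitrogen attached to a phenylquinazoline. Beside this substrate we draw the pyridone, with H8 on N8 and O4 on C9, the ring atom next to N8. Here is the step as drawn: `c1ccc2c(c(N[C@@H]([C@H](CC)C)[C@](OCC(F)(F)F)([O-:2])[NH+:6]3CCCC3)nc(n2)-c2ccccc2)c1.c1ccc[nH:8][c:9]1=[O:4]>>c1ccccc1-c1nc2ccccc2c(n1)N[C@H]([C@]([N:6]1CCCC1)(OCC(F)(F)F)[OH:2])[C@@H](C)CC.[c:9]1([OH:4])[n:8]cccc1`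

The step is a proton relay via 2-pyridone that turns a zwitterionic tetrahedral adduct into the neutral one.

Which bonds have to change? Two bonds form, O2-H8 and H6-O4, and two break, N6-H6 and N8-H8. O4-C9 falls to a single bond. In the products N6 is a neutral ring nitrogen, O2 carries the former H8, and the former pyridone carries the former H6 on O4 and has no hydrogen on N8.

Now let us put ourselves in the forecaster's place, with only these drawings in hand. The forecaster reasoned that the charge-separated reactant would be poorly stabilized. It thought that neutralising the charges would give a large driving force. It expected the main cost to lie in reorganising the ring of contacts and in briefly disturbing the pyridone's tautomeric form. The forecaster judged O2 to be the strongest base present, so it expected a clear stretch of N8-H8. It reasoned that negative charge reaching O4 would draw H6 off N6, and it expected H6 to be close to O4 but not fully bonded at the transition state.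

What distances do we draw for the two hydrogens? In the reactant we read N6-H6 measuring 1.05 Å at the start of the path and N8-H8 measuring 1.05 Å at the path's start. The optimised saddle point has 1.15 Å for O2-H8 and 1.47 Å for H6-O4 and 1.10 Å for N6-H6 and 1.35 Å for N8-H8 at the saddle. The guess of 1.35 Å for N8-H8 turned out right to the printed digit. Across at O4, the guess of 1.40 Å for H6-O4 ended up 0.07 Å too short. In the product we find an O2-H8 distance of 0.99 Å at the end of the path and H6-O4 measuring 1.00 Å at the path's product end.

Lengths are one description of the saddle point, and bond orders are another. Wiberg bond orders were taken from GFN2-xTB. Around H8 the computation gives a bond order of 0.50 for O2-H8 at the saddle point and a bond order of 0.36 for N8-H8. Around H6 we have a bond order of 0.21 for H6-O4 and a bond order of 0.68 for N6-H6. On the pyridone's oxygen we can also write down a bond order of 1.35 for O4-C9.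

How high is the step, then? Both energies and geometries were obtained with the neural network potential OrbMol v2. For the energies, numbers mean gas-phase electronic energy, counted from the reactant-side minimum, where nothing else is named; at the start of the path the molecules form one complex. The climb comes out as a barrier of 4.0 kcal/mol. The blind forecast of 2.5 kcal/mol for the barrier was 1.5 kcal/mol too low. And where does the step finish? The computed answer is a -2.6 kcal/mol reaction energy, from one end of the path to the other, where the products remain together as one complex. The path began from a single starting conformer. The potential aims to copy ωB97M-V/def2-TZVPD. The energy of the saddle point was lowered by three tenths of a kcal/mol, to agree with DFT on steps of this kind.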